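The bonds that have to be made and broken are read from the labelled reaction `C[C:10](=[O:5])[CH:1]=[C:2]=[O:7].[CH2:3]=[O:8]>>C[C:10]1=[CH:1][C:2](=[O:7])[O:8][CH2:3][O:5]1`. The step drawn here, read from left to right, is a [4+2] cycloaddition of an alpha-oxoketene with a carbonyl compound to a 1,3-dioxin-4-one. The alpha-oxoketene `C[C:10](=[O:5])[CH:1]=[C:2]=[O:7]` carries its ketone group at C10, with O5 as the carbonyl oxygen, and C2 is its ketene carbon. Formaldehyde, `[CH2:3]=[O:8]`, is the carbonyl compound, with C3 doubly bonded to O8. Two new bonds are drawn: O5-C3 forms between the ketone oxygen and the formaldehyde carbon, and C2-O8 forms between the ketene carbon and the formaldehyde oxygen. No pair of bonded atoms comes apart as drawn. C3-O8 drops to a single bond, O5-C10 drops to a single bond, and C1-C2 drops to a single bond, while C10-C1 rises to a double bond. The one product, `C[C:10]1=[CH:1][C:2](=[O:7])[O:8][CH2:3][O:5]1`, is a six-membered ring with two ring oxygens joined through a methylene carbon. Of the reacting atoms, C10 carries a methyl group and C3 two hydrogens. In this class two molecules become one; a reaction energy here is the product side's energy less the reactant side's, taken between the separate, relaxed molecules of the two sides; energies, geometries and harmonic frequencies alike come from B3LYP-D3(BJ)/def2-SVP, gas phase; each species counts as an ideal gas at 1 atm, 298.15 K. This step's reaction energy: -36.9 kcal/mol in electronic energy, -17.5 kcal/mol in free energy; the correction is +19.4 kcal/mol. Two molecules end as one, so free motion has turned into vibration: the entropy term alone comes to +14.7 kcal/mol; the rest of the correction, +4.7 kcal/mol, is zero-point energy and thermal enthalpy. Whatever the class, over 22,021 computed steps in which two molecules become one, the largest with 28 non-hydrogen atoms, the corrections have their median at +18.1 kcal/mol; +16.1 kcal/mol to +19.7 kcal/mol holds four in five; without a class to go by, the estimate is the electronic reaction energy plus 18.1 kcal/mol, give or take 2.0 kcal/mol. The margin is too narrow for some kinds of joining, though, whose correction is only about 15 kcal/mol. The 473 steps counted for this class have their median correction at +19.7 kcal/mol, and four in five of the corrections lie between +18.8 kcal/mol and +20.5 kcal/mol; the step told here stands inside that range. On a further step of the class the estimate of the reaction energy in free energy is its electronic reaction energy plus 19.7 kcal/mol, give or take 0.9 kcal/mol (how far that range reaches from its median); it is the correction's spread that the margin measures: how accurate the reaction energy is at this level is another matter. Worked on this step, the rule by the count of molecules gives -18.8 kcal/mol; computed: -17.5 kcal/mol; 1.3 kcal/mol apart, inside the count's margin of 2.0 kcal/mol. With the class known, -36.9 kcal/mol plus 19.7 kcal/mol comes to -17.2 kcal/mol, which leaves 0.3 kcal/mol to the computed -17.5 kcal/mol, inside the class's margin of 0.9 kcal/mol; here the class's rule comes nearer.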